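What a forecaster could see of this step was the drawing and the list of bonds that change, and what it could not see was any calculated number: `c1ccn(c1)-c1c(scc1)/[CH:11]=[N:1]/c1ccc(F)cc1.C1OCC[C:7](=[CH:8]1)[N:2]1CCC[C@H]1[C:10](=O)[OH:5]>>C1C[C@H](/[N+:2](=[C:7]2\[C@@H:8]([C@H:11](c3c(-n4cccc4)ccs3)[NH:1]c3ccc(cc3)F)COCC2)C1)[C:10](=O)[O-:5]`. The change drawn is an addition of a proline enamine to an imine. On the left, N1 bears a fluorophenyl group and C11 bears a thiophene ring with a pyrrolyl group on it. In the other reactant, N2 is a member of a five-membered ring that carries the carboxylic acid group, with C10, O5 and H5. N2 is also bonded to C7 of a six-membered ring that holds one ring oxygen and the double bond C7-C8. As drawn, C11-C8 forms, N1-H5 forms and H5-O5 breaks. C7-C8 drops to a single bond, N2-C7 becomes double and N1-C11 drops to a single bond. The product bears a positive charge on N2 and a negative charge on O5.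

The forecaster pictured a single concerted event. It reasoned that C8 would attack C11 while the acid would deliver H5 from O5 to N1 in a cyclic arrangement. The forecaster argued that N2 should push electron density onto C8. It expected the ring oxygen to weaken this nucleophile mildly. The forecaster reasoned that separated charges in the gas phase should be kept low at the saddle point. It concluded that the proton shift should be tightly coupled to bond formation. The forecaster judged that attraction between the acid and the imine should offset much of the intrinsic cost. It thought that attraction between the large ring surfaces should do the same. The forecaster inferred a barrier height from these two offsets. It assumed that an uphill product would mean a fairly late saddle point. The forecaster expected C11-C8 to be well along toward bonding. It expected H5-O5 to be stretched beyond a normal acid bond with the proton in flight toward N1.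

The neural network potential OrbMol v2 produced both geometries and energies. Barriers count from the separated molecules, as gas-phase electronic energy. This step carries an 8.7 kcal/mol barrier. The blind guess of 4.0 kcal/mol for the barrier lies 4.7 kcal/mol under the calculated value. For the two sides of the step, the calculation finds a -12.0 kcal/mol reaction energy between the separated, relaxed molecules of the two sides. At this level, and counted from the separated molecules, the forecaster's guess of an uphill product does not hold. The path began from a single initial conformer.

Geometry comes next, with the new carbon-carbon bond. The optimised structures show C11-C8 measuring 1.57 Å at the product end and a C11-C8 distance of 2.30 Å at the saddle point. The guess of 2.05 Å for C11-C8 is 0.25 Å shorter than the calculated value.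

Bond orders are Wiberg values, taken from GFN2-xTB. The carbon and nitrogen atoms of the enamine show a C11-C8 bond order of 0.28 in the transition structure, a C7-C8 bond order of 1.41 and an N2-C7 bond order of 1.36. The imine and the carboxyl group show an N1-C11 bond order of 1.39 and an O5-C10 bond order of 1.43. The bond that H5 makes to the imine nitrogen has an N1-H5 bond order of 0.82. The bond that H5 gives up has an H5-O5 bond order of 0.08.

Now the lengths of the two bonds to H5. The new bond to nitrogen has N1-H5 measuring 1.04 Å at the saddle point and an N1-H5 distance of 1.02 Å at the path's end. The acid's bond to H5 has H5-O5 of length 0.98 Å at the path's start and an H5-O5 distance of 1.71 Å at the transition state. The guess of 1.20 Å for H5-O5 is 0.51 Å shorter than the calculated value. The potential approximates ωB97M-V in def2-TZVPD. The energy of the saddle point was lowered by three tenths of a kcal/mol, to agree with DFT on similar steps. Zero-point energy is missing from the electronic energies, and a hydrogen moves in this step.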